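The question is which bonds change in `c1ccc([N+:2](=[CH2:7])[O-:9])cc1.N#C[C:6]#[C:4]C#N>>N#C[C:6]1=[C:4](C#N)[O:9][N:2](c2ccccc2)[CH2:7]1`, and how high the barrier of this step is.

Two bonds have to be made, C7-C6 and O9-C4. No bond has to be broken outright: C7-N2 drops to a single bond and C6-C4 drops to a double bond, while N2-O9 is drawn as a single bond on both sides of the arrow.

Start with the nitrone. N2 carries the phenyl ring and a formal positive charge, O9 carries a formal negative charge, and C7 is the methylene end, joined to N2 by a double bond. The chain C7, N2, O9 therefore has two ends, C7 and O9, and these are the atoms that take up the new bonds.

The alkyne offers C6 and C4, joined by a triple bond, and each of these carbons carries one cyano group. C6 and C4 bear the same group, so the same product as drawn arises whichever carbon meets C7.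

Now join the partners. In the product O9 is bonded to N2, N2 to C7, C7 to C6, C6 to C4 and C4 to O9, a ring of five atoms with one double bond, between the two carbons that bear the cyano groups. The bookkeeping works at every atom. C7 keeps its two hydrogens and has single bonds to N2 and C6. O9 has two single bonds and no formal charge. N2 has three single bonds, to O9, C7 and the phenyl ring, and is neutral. The phenyl ring and the two cyano groups stay as drawn, and every atom of both partners is found in the product.

At the saddle point the reacting atoms form a ring of five atoms, and C7-C6 and O9-C4 both form in the same step. What remains is the height of the barrier.

Energies are electronic, at B3LYP-D3(BJ)/def2-SVP; the barrier is counted from the complex of the two partners; each number in a solvent rests on single points at the gas-phase geometries and is set against the gas phase; 0.5 kcal/mol or less counts as about the same. The calculation finds a barrier of 7.0 kcal/mol in the gas phase. The conductor-like model lowers the barrier by 1.3 kcal/mol in acetonitrile and lowers it by 0.7 kcal/mol in toluene. SMD lowers the barrier by 1.8 kcal/mol in acetonitrile and lowers it by 0.9 kcal/mol in toluene. The conductor-like model and SMD lie within 0.5 kcal/mol of each other in the barrier, for each solvent. Charges are IAO charges. The labelled atoms are N2, O9 and the methylene carbon C7 of the nitrone and the alkyne carbons C6 and C4; at them C7-C6 and O9-C4 form, C7-N2 drops to a single bond, C6-C4 drops to a double bond, and N2-O9 is drawn single on both sides. At the transition state the labelled atoms bear 0.16 e less charge, signs aside, than at the reactant end of the path. Of every 100 steps computed alike whose labelled atoms bear over 0.10 e less charge, signs aside, at the transition state, acetonitrile in the conductor-like model lowers the barrier in 31, leaves it about the same in 36 and raises it in 33: this step is one of the 31 with the lower barrier; in SMD acetonitrile lowers this step's barrier.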